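Which bonds are made and broken in `C[C:7](=O)[O:9]/[C:1](C)=[N:3]/c1cccc(F)c1>>C[C:7](=O)[N:3](c1cccc(F)c1)[C:1](C)=[O:9]`, and how high is the barrier of this step?

The step drawn here, read from left to right, is a Mumm rearrangement.

The bond to be made is N3-C7, and the bond to be broken is O9-C7. C7 is a carbonyl carbon carrying a methyl group and a doubly bonded oxygen. In the reactant it is attached through O9 to C1, which carries a second methyl group and stands in a double bond to N3. N3 carries a phenyl ring with a fluorine in the meta position. N3 and C7 are linked through C1 and O9 in this one molecule. In the same step C1-O9 rises to a double bond and C1-N3 drops to a single bond. The product has N3 bearing the fluorinated phenyl ring and two acetyl groups, one through C1 and one through C7, and O9 is now the carbonyl oxygen on C1.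

B3LYP-D3(BJ)/def2-SVP, gas phase, for energies, geometries and harmonic frequencies alike; in this class one molecule passes through the saddle point, and both barriers count from the reactant at its lowest located minimum. The zero-point energy is the vibrational energy left at absolute zero; the saddle point's share less the starting point's is added to the electronic barrier. The electronic barrier of this step, 17.8 kcal/mol, becomes 17.1 kcal/mol with zero-point energy: the correction amounts to -0.7 kcal/mol. Four in five of 155 counted steps of the class show a correction from -1.1 kcal/mol to -0.6 kcal/mol, median -0.8 kcal/mol; this step's correction lies inside that range. Take 0.8 kcal/mol off a further step's electronic barrier to estimate its barrier with zero-point energy; of the class's counted steps at least four in five lay within the margin, 0.3 kcal/mol. For this step the median correction gives 17.0 kcal/mol, the computed barrier 17.1 kcal/mol: a gap of 0.1 kcal/mol, inside the margin.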